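The labelled reactant `COC(OC)[C:9]1=[CH:2][CH:6]=[CH:1][C@@H:5]1[B:8](C)C` carries a dimethylboryl group on C5 and a dimethoxymethyl group on the neighbouring ring carbon C9; the labelled product is `COC(OC)[C:9]1=[CH:5][C@@H:1]([B:8](C)C)[CH:6]=[CH:2]1`. As drawn, from left to right, this step is a [1,5]-sigmatropic shift of a boryl group around a cyclopentadiene ring.

What does the ring look like in the reactant? Five carbons make it up, in the order C9, C2, C6, C1, C5. Two double bonds stand in it, one between C9 and C2 and one between C6 and C1, and a single bond joins C2 to C6. C5 is the one ring carbon with four single bonds: to C1, to C9, to a hydrogen and to the boron atom B8.

What sits at each of the other reacting atoms? B8 carries two methyl groups and is bonded to C5 as well, three bonds in all. C1, C2 and C6 each bear one hydrogen beyond their ring bonds. C9 bears no hydrogen; its substituent is the dimethoxymethyl group, a carbon with two methoxy groups and one hydrogen.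

Which bonds to boron change? B8-C5 breaks and B8-C1 forms. The two methyl groups stay on B8, and boron has three bonds on both sides of the arrow.

What happens in the ring itself? C5-C9 rises to a double bond, and C6-C2 rises to a double bond. C1-C6 drops to a single bond, and C2-C9 drops to a single bond. The ring keeps its five carbons.

What is new in the product? The double bonds now lie between C9 and C5 and between C6 and C2. The ring carbon with four single bonds is now C1, which bears B8 and a hydrogen, and C5 stands between it and C9.

Counted from the reactant at its lowest located minimum; in this class one molecule passes through the saddle point; all at B3LYP-D3(BJ)/def2-SVP, geometries and harmonic frequencies too, as an ideal gas at 298.15 K and 1 atm. The Gibbs free energy of activation is the electronic barrier plus the changes in zero-point energy and thermal enthalpy, plus the entropy term, which is minus the temperature times the change in entropy. A correction of -0.1 kcal/mol leads from 6.3 kcal/mol in electronic energy to 6.2 kcal/mol in free energy. 46 reactions counted for the class: a median correction of +0.8 kcal/mol, four in five between +0.3 kcal/mol and +1.2 kcal/mol; here it lies under that range. For a further reaction of the class: its electronic barrier plus 0.8 kcal/mol, margin 0.5 kcal/mol: enough in at least four of five counted reactions. For this reaction the sum is 7.1 kcal/mol, the computed barrier 6.2 kcal/mol: a gap of 0.9 kcal/mol, outside the margin.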